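`O=[N+]([O-])c1ccc([N:2]=[N+:4]=[N-:1])cc1.O=C1NC(=O)[CH:6]=[CH:3]1`

Notes on this one, for later. The ring to keep in mind has five atoms: N1, N4, N2, C3 and C6. N1, N4 and N2 come from the azide chain, C3 and C6 from the alkene. The reaction as drawn, with the reacting atoms labelled: `O=[N+]([O-])c1ccc([N:2]=[N+:4]=[N-:1])cc1.O=C1NC(=O)[CH:6]=[CH:3]1>>O=C1NC(=O)[C@@H:6]2[N:1]=[N:4][N:2](c3ccc([N+](=O)[O-])cc3)[C@H:3]12`. The step drawn here, read from left to right, is a 1,3-dipolar cycloaddition of an azide to an alkene.

Reading the drawing now. N2 is the azide nitrogen bonded to the benzene ring, and that ring also carries a nitro group. N4 is the middle nitrogen, with the formal plus charge, and N1 is the terminal one, with the formal minus charge. C3 and C6 are the two alkene carbons. Each has one hydrogen and each is bonded to a carbonyl carbon of the imide ring, whose nitrogen carries a hydrogen of its own.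

Two bonds form, N2-C3 and N1-C6. The two ends of the azide chain go to the two alkene carbons, and N4 in the middle takes no new partner. C3-C6 drops to a single bond, and so does N2-N4. In the product drawing, N1 and N4 are joined by a double bond, and N2 is bonded to N4, C3 and the benzene ring. C3 and C6 each have four single bonds: to hydrogen, to a carbonyl carbon, to each other and to a nitrogen. The new ring shares C3-C6 with the imide ring. The formal charges on N4 and N1 are gone from that drawing, while the nitro group keeps its own.

Now along the path. The bond orders are of Wiberg's kind, in the IAO basis. From here on, what follows is electronic energy at B3LYP-D3(BJ)/def2-SVP in the gas phase, with each barrier counted from the complex of the two partners, wherever nothing else is named. Read the two bonds that have to form, N2-C3 and N1-C6: 4% of the way along the stretch of the path in which the bonds change, the electronic energy at B3LYP-D3(BJ)/def2-SVP in the gas phase lies 6.8 kcal/mol above the complex of the two partners; N2-C3 measures 2.46 Å (bond order 0.07), N1-C6 measures 2.66 Å (0.05).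

Where does the transition state lie? 47% of the stretch of the path in which the bonds change lies before the transition state.

How high is it? The calculation finds a barrier that comes to 16.1 kcal/mol above the complex of the two partners, in electronic energy at B3LYP-D3(BJ)/def2-SVP in the gas phase. Beside it stands a barrier that comes to 20.8 kcal/mol above the complex of the two partners, in electronic energy at ωB97M-V/def2-TZVP//B3LYP-D3(BJ)/def2-SVP in the gas phase.

How far have N2-C3 and N1-C6 moved at the transition state, going by bond order? The two forming bonds have made 36% of their change in bond order at the transition state, on average: by that measure (under 40% early, over 60% late) it is early; where it lies on the way, in per cent of the stretch, is another measure.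

Do N1-C6 and N2-C3 change together, or one after the other? Along the path N1-C6 and N2-C3 change together. The path has a single stage.

Where along the stretch does each of them reach the midpoint of its change? N2-C3 has made half of its change by 58% of the stretch of the path in which the bonds change, and N1-C6 has made half of its change by 57% of that stretch.

Look again at N2-C3 and N1-C6: 97% of the way along the stretch of the path in which the bonds change, the electronic energy at B3LYP-D3(BJ)/def2-SVP in the gas phase lies 12.8 kcal/mol below the complex of the two partners; N2-C3 measures 1.58 Å (bond order 0.89), N1-C6 measures 1.59 Å (0.91).

The path goes on beyond the point at 97% of that stretch: the energy there is still 8.0 kcal/mol above the minimum at the product end of the path. The step has a reaction energy of -20.8 kcal/mol between the minima at the two ends of the path, in electronic energy at B3LYP-D3(BJ)/def2-SVP in the gas phase.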